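Can you walk me through this reaction, from the drawing over the transition state and onward?

Gladly. We begin with the drawing itself, so take your time over it: `FC(F)[CH2:8][OH:9].N#Cc1ccc([C:3](C(F)F)=[O:6])cc1>>FC(F)[CH:8]=[O:9].N#Cc1ccc([C@H:3](C(F)F)[OH:6])cc1`.

Look at the partner on the left. C8 carries the hydroxyl oxygen O9, which holds H9, and C8 also holds H8. The carbon next to C8 bears two fluorines. Now take the other partner. C3 is the carbonyl carbon, doubly bonded to O6. One side of C3 carries a difluoromethyl group, and the other side carries a benzene ring with a cyano group at the opposite ring position. So in both partners, a carbon with two fluorines stands next to a reacting atom.

The step drawn here, read from left to right, is an uncatalysed transfer of two hydrogens from an alcohol to a carbonyl group.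

Now compare the two sides of the arrow, atom by atom. H8 sits on C8 at the left and on C3 at the right. H9 sits on O9 at the left and on O6 at the right. Two bonds form, H8-C3 and H9-O6. Two bonds break, H8-C8 and O9-H9. On the right, C8-O9 gains double-bond character, and C3-O6 drops to a single bond. That is what the drawing can tell us, and the rest belongs to the calculation.

Before we walk along the path, we need two conventions. Unless something else is named, barriers are counted from the complex of the two partners and given in electronic energy, in the gas phase, at B3LYP-D3(BJ)/def2-SVP. Also, by bond order is meant the Wiberg bond order in the IAO basis.

Look now at the two bonds that form, H8-C3 and H9-O6, and at the two that break, H8-C8 and O9-H9. Once 26% of the stretch of the path in which the bonds change lies behind, the electronic energy at B3LYP-D3(BJ)/def2-SVP in the gas phase has come to 23.1 kcal/mol above the complex of the two partners; H8-C3 measures 1.61 Å (bond order 0.16), H9-O6 measures 1.42 Å (0.20), H8-C8 measures 1.14 Å (0.76), O9-H9 measures 1.01 Å (0.67).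

Let us keep walking toward the top of the path. Where does the transition state lie? The transition state is reached at 40% of the stretch of the path in which the bonds change. In the calculation, the climb comes out as a barrier of 33.2 kcal/mol at B3LYP-D3(BJ)/def2-SVP in the gas phase, in electronic energy, above the complex of the two partners. Beside that stands a barrier of 39.0 kcal/mol at ωB97M-V/def2-TZVP//B3LYP-D3(BJ)/def2-SVP in the gas phase, in electronic energy, above the complex of the two partners.

How far have the bond changes come there? Judged by how far the bond changes have come at the transition state, 52% on average (under 40% early, over 60% late), the transition state is central; the per cent of the stretch says where it lies on the way, which is another measure.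

And do H9-O6 and H8-C3 change together or one after the other? Along the path H9-O6 and H8-C3 change together. Along the path the bonds change in one stage. Around H8, at the transition state, H8-C8 and H8-C3 are about equally far along. Around H9, at the transition state, H9-O6 and O9-H9 are about equally far along.

Past the top, keep your eye on H8-C8 and O9-H9. Once 76% of the stretch of the path in which the bonds change lies behind, the electronic energy at B3LYP-D3(BJ)/def2-SVP in the gas phase has come to 21.6 kcal/mol above the complex of the two partners; H8-C3 measures 1.12 Å (bond order 0.81), H9-O6 measures 0.98 Å (0.76), H8-C8 measures 1.73 Å (0.10), O9-H9 measures 1.65 Å (0.11).

At 76% of that stretch the path is not yet at its end: the energy there lies 11.3 kcal/mol above the minimum at the product end of the path. The calculation closes the step with a reaction energy of 10.3 kcal/mol at B3LYP-D3(BJ)/def2-SVP in the gas phase, in electronic energy, between the minima at the two ends of the path.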